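The forecaster could see the structures and the bonds that change, along with the level, the medium and the question asked. It could see no energy, no length and no orbital level from the calculation. The step as drawn is `CCC(=O)[N-:7][N+:2](C)=[CH2:4].CCO[C:8]#[CH:6]>>CCO[C:8]1=[CH:6][N:7](C(=O)CC)[N:2](C)[CH2:4]1`. As drawn, from left to right, this step is a 1,3-dipolar cycloaddition of an azomethine imine to an alkyne. Partner A is `[CH2:4]=[N+:2](C)[N-:7]C(=O)CC`, which bears N2, C4 and N7, and partner B is `[CH:6]#[C:8]OCC`, which bears C6 and C8. N2 bears a methyl group and the formal positive charge, and its double bond goes to the methylene end C4. N7 carries the formal negative charge and the propanoyl group. C8 bears the ethoxy group, and C6 is the terminal carbon of the triple bond. Two bonds form, C4-C8 and N7-C6, and a five-membered ring closes. C4-N2 drops to a single bond, and C6-C8 drops from a triple to a double bond.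

The forecaster reasoned that the acyl group on N7 would withdraw electron density and leave the dipole electron-poor, with C4 as its electrophilic site. The forecaster reasoned that the ethoxy group would donate into the triple bond and make C6 the nucleophilic end. To the forecaster, the electronically matched pairing would join C4 with C6. The forecaster judged the joining of C4 with C8 and of N7 with C6 to be the mismatched orientation. The forecaster argued that charge transfer would then do little to lower the barrier, and it argued that the transition state would stay fairly synchronous. It expected the mismatch to raise the barrier. It expected the two forming bonds to be of similar length. The forecaster thought that positive character developing at C8 would keep C4-C8 marginally the shorter of the two. The forecaster reasoned that an exothermic ring closure should put the transition state before the midpoint of the path, but it reasoned too that the mismatch should push it later. The forecaster concluded that the transition state would be central.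

What follows is electronic energy at ωB97M-V/def2-TZVP on geometries from B3LYP-D3(BJ)/def2-SVP in the gas phase, with each barrier counted from the complex of the two partners, wherever nothing else is named. Along the path the bonds change in one stage, and the transition state has a single imaginary frequency of 336i cm-1. One figure for the climb is a barrier of 8.6 kcal/mol at B3LYP-D3(BJ)/def2-SVP in the gas phase, in electronic energy, above the separated molecules. The figure at issue here is a barrier of 14.6 kcal/mol at ωB97M-V/def2-TZVP//B3LYP-D3(BJ)/def2-SVP in the gas phase, in electronic energy, above the complex of the two partners. The blind forecast of 20.5 kcal/mol for the barrier in electronic energy above the complex of the two partners at ωB97M-V/def2-TZVP//B3LYP-D3(BJ)/def2-SVP in the gas phase proved 5.9 kcal/mol too high. The full path comes to a reaction energy of -65.5 kcal/mol at ωB97M-V/def2-TZVP//B3LYP-D3(BJ)/def2-SVP in the gas phase, in electronic energy, between the minima at the two ends of the path.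

The geometry of the transition state comes next. The optimised structure has C4-C8 measuring 2.20 Å at the transition state. The forecast of 2.24 Å for C4-C8 proved 0.04 Å too long, which counts as a hit. The second forming bond shows N7-C6 measuring 2.40 Å. The forecast of 2.30 Å for N7-C6 proved 0.10 Å too short, which counts as a hit. In the finished ring the calculation has C4-C8 measuring 1.51 Å at the product end of the path, with N7-C6 measuring 1.41 Å.

Reaching this geometry has its price for each partner: the electronic distortion energy of partner B at B3LYP-D3(BJ)/def2-SVP in the gas phase, 8.8 kcal/mol, is smaller than that of partner A, 12.4 kcal/mol. Against that stands an electronic interaction energy of -12.5 kcal/mol between the two distorted partners at the transition state at B3LYP-D3(BJ)/def2-SVP in the gas phase. On the frontier orbitals, the gap from the HOMO of partner B to the LUMO of partner A at B3LYP-D3(BJ)/def2-SVP, 4.9 eV, is smaller than the gap from the HOMO of partner A to the LUMO of partner B at B3LYP-D3(BJ)/def2-SVP, 7.3 eV.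

What remains is the electronic state of the bonds at this point, and bond orders are Wiberg bond orders in the IAO basis and charges are IAO charges, at B3LYP-D3(BJ)/def2-SVP. Here the bond order of C4-C8 at the transition state, 0.29, is larger than that of N7-C6, 0.22. C4-C8 stands at 29% of its change in bond order at the transition state, and N7-C6 stands at 19% of its change in bond order. The two forming bonds have made 24% of their change in bond order on average, alongside a synchronicity of 0.79 at the transition state. Where on the path does this place the transition state? The blind forecast that the transition state would be central does not hold: the transition state is early.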